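`CO[B:6](OC)[CH2:2][C:1]#[CH:7].CC(C)[CH:4]=[O:8]`

Boron B6 carries two methoxy groups and the methylene carbon C2, and C2 is joined to C1 of an alkyne, with a hydrogen on the far alkyne carbon C7. That boron reagent is `C#CCB(OC)OC`. Its partner is the aldehyde `CC(C)[CH:4]=[O:8]`, where C4 is the carbonyl carbon, with one hydrogen and an isopropyl group on it, and O8 is the carbonyl oxygen. Drawn in full, the step is `CO[B:6](OC)[CH2:2][C:1]#[CH:7].CC(C)[CH:4]=[O:8]>>CO[B:6](OC)[O:8][C@@H:4](C(C)C)[CH:7]=[C:1]=[CH2:2]`.

As drawn, from left to right, this step is a propargylboration of an aldehyde, in which the far end of the triple bond takes the carbonyl carbon over a ring of six.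

Two separate molecules stand on the left, and one stands on the right: `[CH2:2]=[C:1]=[CH:7][C@@H:4]([O:8][B:6](OC)OC)C(C)C`, an allene joined through C4 and O8 to a borate ester. Two bonds are new on the product side. C7-C4 forms, joining the alkyne end to the carbonyl carbon, and B6-O8 forms, joining boron to the carbonyl oxygen. C2-B6 breaks, and boron passes from C2 to O8. The triple bond C7-C1 drops to a double bond, C1-C2 rises to a double bond, and O8-C4 drops to a single bond. C1 is now the middle carbon of the allene, and C2 is its methylene end. C4 bears four different groups: hydrogen, isopropyl, O8 and C7. It is drawn as a stereocentre of one configuration. B6 carries three oxygens, the two of the methoxy groups and O8.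

The comparison is of electronic energies in the gas phase; both levels are run on one set of geometries, from B3LYP-D3(BJ)/def2-SVP; each reaction energy is taken between the separate, relaxed molecules of the two sides.

This step's reaction energy reads -41.8 kcal/mol at B3LYP/def2-SVP and -48.0 kcal/mol at B3LYP-D3(BJ)/def2-SVP; the shift is -6.2 kcal/mol.

For this class (34 counted steps), the median shift is -5.1 kcal/mol and eight of ten fall between -6.5 kcal/mol and -4.4 kcal/mol; among those counted, this step lies inside that span.

On a further step of the class, the estimate of the reaction energy at B3LYP-D3(BJ)/def2-SVP is the value at B3LYP/def2-SVP less 5.1 kcal/mol, with a margin of 1.4 kcal/mol, as far as that span reaches from the median; that margin is on the change of level alone.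

On this step: -41.8 kcal/mol less 5.1 kcal/mol gives -46.9 kcal/mol, against -48.0 kcal/mol at B3LYP-D3(BJ)/def2-SVP; the difference, 1.1 kcal/mol, is inside the margin.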